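The reacting atoms in `C[C:10]1=[CH:1][CH2:4][CH:11]=[C:6](c2cccc(F)c2)[CH2:5]1>>C[c:10]1[cH:1][cH:4][cH:11][c:6](-c2cccc(F)c2)[cH:5]1.[H][H]` are C4 and C5, the two methylene carbons of the six-membered ring, and each carries two hydrogens. As drawn, from left to right, this step is a loss of dihydrogen from a cyclohexa-1,4-diene to an arene. C4 stands between C1 and C11, ring carbons bearing one hydrogen each. C5 stands between C10, which bears a methyl group, and C6, which bears a fluorophenyl group with its fluorine meta to the bond joining the two rings. In the diene on the left, the double bonds are C1-C10 and C6-C11, and C4 and C5 lie across the ring from each other. On the right stand two molecules: the arene, a benzene ring with the methyl group on C10 and the fluorophenyl group on C6, with C5 between those two carbons, and dihydrogen, made of H4 and H5. H4-H5 is the new bond on the product side. C4-H4 and C5-H5 are gone, one hydrogen leaving each methylene carbon. C4-C1, C4-C11, C10-C5 and C5-C6, single bonds in the diene, gain double-bond character in the arene, and C1-C10 and C6-C11 stand there as arene ring bonds. The energies are electronic, in the gas phase; each reaction energy is taken between the separate, relaxed molecules of the two sides; both levels are run on one set of geometries, from B3LYP-D3(BJ)/def2-SVP. For this step the calculation gives a reaction energy of -0.3 kcal/mol at B3LYP-D3(BJ)/def2-SVP and of 2.0 kcal/mol at ωB97M-V/def2-TZVP, a shift of +2.3 kcal/mol; the reaction energy's sign turns between the two levels. Over 117 counted steps of this class, shifts run from +2.3 kcal/mol to +3.5 kcal/mol in eight cases of ten, with a median of +2.7 kcal/mol; this step is among those counted and lies at the lower end of that span. With a further step of this class in hand, its reaction energy at B3LYP-D3(BJ)/def2-SVP plus 2.7 kcal/mol stands for the one at ωB97M-V/def2-TZVP, allowing 0.8 kcal/mol, as far as that span reaches from the median; that margin is on the change of level alone. For this step the rule yields -0.3 kcal/mol plus 2.7 kcal/mol, that is 2.4 kcal/mol; at ωB97M-V/def2-TZVP the calculation gives 2.0 kcal/mol; the difference, 0.4 kcal/mol, is inside the margin.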